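`CS(=O)(=O)[N:3]=[N+:4]=[N-:9].N#C[C:5]#[C:6]C#N`

Notes to self, groups first. N3 of the azide carries a methylsulfonyl group, and the alkyne carbons C5 and C6 each carry a cyano group. Drawn out, the step is `CS(=O)(=O)[N:3]=[N+:4]=[N-:9].N#C[C:5]#[C:6]C#N>>CS(=O)(=O)[n:3]1[n:4][n:9][c:6](C#N)[c:5]1C#N`.

As drawn, from left to right, this step is a 1,3-dipolar cycloaddition of an azide to an alkyne.

Reading the drawing: N4 sits between N3 and N9 and stays bonded to both, with a formal plus charge on N4 and a formal minus charge on N9 in the azide. Two bonds form, N3-C5 and N9-C6. The product has a five-membered ring holding three nitrogens and two carbons. Both cyano groups stay on their carbons, and the methylsulfonyl group stays on its nitrogen. C5 and C6 carry the same group, so which alkyne end meets N3 makes no difference to the product.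

The geometries come from one level: the saddle point and the minima on both sides were optimised at B3LYP-D3(BJ)/def2-SVP. Every other level is a single point on those geometries. What is open: how high is the barrier at each level, what is the reaction energy at each, and how far does each single point stand from the geometry's own level?

The setting, unless another is named: electronic energy, B3LYP-D3(BJ)/def2-SVP, the gas phase, with a barrier measured from the separated molecules.

The climb to the saddle point comes out as a 15.7 kcal/mol barrier at B3LYP-D3(BJ)/def2-SVP in the gas phase, in electronic energy, above the separated molecules. One basis set after another comes next: the single point with the second basis set carries a 20.2 kcal/mol barrier at B3LYP-D3(BJ)/def2-TZVP//B3LYP-D3(BJ)/def2-SVP in the gas phase, in electronic energy, above the separated molecules. Then the second functional, on the first basis set: this single point carries a 15.5 kcal/mol barrier at PBE0-D3(BJ)/def2-SVP//B3LYP-D3(BJ)/def2-SVP in the gas phase, in electronic energy, above the separated molecules.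

Now the whole step, from the separate azide and alkyne to the ring. On the geometry's own level the calculation has a -57.2 kcal/mol reaction energy at B3LYP-D3(BJ)/def2-SVP in the gas phase, in electronic energy, between the separate, relaxed molecules of the two sides. With the second basis set the entry is a -49.2 kcal/mol reaction energy at B3LYP-D3(BJ)/def2-TZVP//B3LYP-D3(BJ)/def2-SVP in the gas phase, in electronic energy, between the separate, relaxed molecules of the two sides. The second functional brings a -66.3 kcal/mol reaction energy at PBE0-D3(BJ)/def2-SVP//B3LYP-D3(BJ)/def2-SVP in the gas phase, in electronic energy, between the separate, relaxed molecules of the two sides.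

Back to the barrier, and to the distance of each single point from the geometry's own level, in the same order as above. For the second basis set, from B3LYP-D3(BJ)/def2-SVP to B3LYP-D3(BJ)/def2-TZVP//B3LYP-D3(BJ)/def2-SVP the barrier, counted from the separated molecules, rises by 4.5 kcal/mol; both barriers are in electronic energy in the gas phase. For the second functional, from B3LYP-D3(BJ)/def2-SVP to PBE0-D3(BJ)/def2-SVP//B3LYP-D3(BJ)/def2-SVP the barrier, counted from the separated molecules, moves by 0.2 kcal/mol: the two values count as about the same; both barriers are in electronic energy in the gas phase.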